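Step to work through, `[H]/N=[CH:2]/[N+:1]([NH-:6])=[CH2:8]>>[H]/N=[CH:2]/[NH:6][N:1]=[CH2:8]`: N6-C2 has to form and C2-N1 has to break. The steps of one class all share one pattern of changing bonds between the same elements; in this step a carbon-nitrogen bond forms and a carbon-nitrogen bond breaks; the members are steps that start from one molecule, taken from two public data sets and computed anew. The class takes in which changing bonds share an atom and leaves out all else in a structure; in size the members go up to 9 non-hydrogen atoms.

C2 is the atom the two changing bonds share. The reactant is an open chain of five non-hydrogen atoms, branched at N1. N1 bears the formal plus charge and has three neighbours: C2, N6 and C8. C8 is a methylene end, double-bonded to N1. N6 is a terminal nitrogen with one hydrogen and the formal minus charge, so the two charges stand on adjacent nitrogens and the molecule is neutral overall. C2 carries one hydrogen, and its other neighbour is an unlabelled imine nitrogen, which also carries one hydrogen. This imine group is the substituent that changes its point of attachment, from N1 to the neighbouring N6. In the product `[H]/N=[CH:2]/[NH:6][N:1]=[CH2:8]`, the new bond joins C2 to N6. C2 now bears the imine nitrogen and N6. N6 now bears C2, N1 and its hydrogen, with no formal charge. N1, also uncharged, now has two neighbours, N6 and C8.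

In this class one molecule passes through the saddle point; level, geometries and harmonic frequencies: B3LYP-D3(BJ)/def2-SVP; an ideal gas, 298.15 K, 1 atm; barriers count from the minimum at the reactant end of the path. Three terms lead from the electronic barrier to the free energy of activation: zero-point energy, thermal enthalpy, and minus the temperature times the entropy, each as a change. The electronic barrier of this step, 39.8 kcal/mol, becomes 39.2 kcal/mol in free energy: the correction amounts to -0.6 kcal/mol. 49 steps counted for the class: a median correction of -1.8 kcal/mol, four in five between -3.2 kcal/mol and -1.0 kcal/mol; this step's correction lies over that range. An estimate for a further step of the class: its electronic barrier with 1.8 kcal/mol taken off, give or take 1.4 kcal/mol; at least four counted steps in five bear that out. For this step the median correction gives 38.0 kcal/mol, the computed barrier 39.2 kcal/mol: a gap of 1.2 kcal/mol, inside the margin; the margin is the longer of that range's two sides from the median, so a step beyond the end nearer the median can still lie inside it.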